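Bonds to track, on the reaction as drawn, `C=[C:2]1[O:8][C:5](=O)[C@@:7]1(C)COC(C)=O>>C=[C:2]=[O:8].CC(=O)OC[C:7](C)=[C:5]=O`: C7-C2, C5-O8, C7-C5 and O8-C2. As drawn, from left to right, this step is a [2+2] cycloreversion of a 4-alkylidene beta-lactone to two ketenes.

Left side first, one molecule. Its ring has four atoms, C2, O8, C5 and C7 in that order, closed by the bond from C7 back to C2. All four ring bonds are the four bonds on my list, so every side of the ring changes in this step. Now each ring atom. C2 carries an exocyclic double bond to a methylene end and has no other substituent. O8 is the ring oxygen, bonded to C2 and C5 and to nothing else. C5 is a carbonyl carbon, with its own exocyclic oxygen, and C5-O8 is the single bond of a cyclic ester. C7 is quaternary: beyond its two ring bonds it bears a methyl group and a methylene that leads through an oxygen to an acetyl group. C7 is also the one stereocentre drawn. The methyl group, the ester arm, the methylene end on C2 and the carbonyl oxygen on C5 have no bond on the list.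

Now the changes. C7-C2 breaks and C5-O8 breaks, two opposite sides of the ring, sharing no atom. No bond forms between atoms that were apart. C7-C5 rises to a double bond, and O8-C2 rises to a double bond.

The right side holds two molecules, each with a new pair of cumulated double bonds: `C=[C:2]=[O:8]` has its pair at C2, and `CC(=O)OC[C:7](C)=[C:5]=O` has its pair at C5. C7 now bears the methyl group and the ester arm, and its stereocentre is gone.

Both barriers count from the reactant at its lowest located minimum, at B3LYP-D3(BJ)/def2-SVP, with geometries and harmonic frequencies of that level, as an ideal gas at 298.15 K and 1 atm; in this class one molecule passes through the saddle point. From electronic to Gibbs free energy a barrier adds three changes: zero-point energy, thermal enthalpy, and entropy times minus the temperature. In electronic energy 45.6 kcal/mol, in free energy 42.8 kcal/mol: this reaction's correction comes to -2.8 kcal/mol. The entropy term alone comes to -0.5 kcal/mol: a single molecule keeps its translation and nearly all its rotation on the way to the saddle point. Over 55 counted reactions of the class: a median of -3.2 kcal/mol, -3.7 kcal/mol to -2.8 kcal/mol for four in five; here it lies at the upper end of that range. A margin of 0.5 kcal/mol around the electronic barrier less 3.2 kcal/mol took in at least four in five of these reactions: keep it for a further reaction. For this reaction the median correction gives 42.4 kcal/mol, the computed barrier 42.8 kcal/mol: a gap of 0.4 kcal/mol, inside the margin.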